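On seeing `C/[N:7]=[N+:3](\C)[N-:6]C(=O)C(F)F.FC(F)[C:5]#[CH:4]>>C[N:7]1[N:3](C)[N:6](C(=O)C(F)F)[CH:4]=[C:5]1C(F)F`, the forecaster thought first of a chain of three nitrogens with two ends ready to bond. As drawn, from left to right, this step is a 1,3-dipolar cycloaddition of an azimine to an alkyne. Partner A is `C/[N:7]=[N+:3](\C)[N-:6]C(=O)C(F)F`, which bears N3, N6 and N7, and partner B is `[CH:4]#[C:5]C(F)F`, which bears C4 and C5.

Read the drawing with me before any number comes in. N3 stands in the middle of the chain and carries a methyl group and the formal positive charge. N6 carries the formal negative charge and the acyl group. N7 is doubly bonded to N3 and carries the second methyl group. On the alkyne, C4 is the terminal carbon with its hydrogen, and C5 carries the difluoromethyl group. Two bonds form, N7-C5 and N6-C4, and a ring of five atoms closes. N7-N3 drops to a single bond, and C5-C4 ends as a double bond.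

Which end would you send to which carbon? The forecaster reasoned that N6 would be the nucleophilic end of the dipole and that N7 would be the less nucleophilic one. The forecaster assumed that the difluoromethyl group would pull electron density away and that the remote carbon C4 would be the more electrophilic site. It concluded that N6 to C4 should be the strongest contact and that this bond should be clearly the shorter one at the transition state, while N7 to C5 should trail with a longer contact.

How high should the climb be? The forecaster argued that the free energy must pay for bringing two separate molecules together, and that the acyl group should dampen the dipole somewhat.

And the look of the transition state? The forecaster expected both forming bonds to be still long against their final single-bond lengths and the alkyne to be only partly bent. It judged that the transition state would be central.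

Now let us turn to the calculation and go to the saddle point itself. It carries a single imaginary frequency of 342i cm-1, and along the path the bonds change in one stage.

Start with the contact at the terminal carbon. The optimised structure has N6-C4 at 2.09 Å at the transition state. The forecast of 2.12 Å for N6-C4 is 0.03 Å longer than the calculated value and counts as a hit. What about the other contact? At the same saddle point you find N7-C5 at 2.20 Å. The forecast of 2.42 Å for N7-C5 is 0.22 Å longer than the calculated value. For comparison, take N7-C5 at 1.40 Å at the product end of the path and N6-C4 at 1.42 Å.

How far have the bonds come? You need a measure for that question, and here it is: the bond orders are of Wiberg's kind, in the IAO basis and the charges are IAO charges, at B3LYP-D3(BJ)/def2-SVP. The two new contacts show a bond order of 0.32 for N7-C5 at the transition state and a bond order of 0.34 for N6-C4. The remaining bonds of the reacting ring show a bond order of 1.37 for N7-N3, a bond order of 2.46 for C5-C4 and a bond order of 1.22 for N3-N6. Now put these on a scale from start to finish: N7-C5 has made 29% of its change in bond order, and N6-C4 has made 33% of its change in bond order. The two forming bonds have made 31% of their change in bond order on average. The blind forecast that the transition state would be central does not hold: this is an early transition state.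

Next come the energies, and this is how they are counted: barriers are counted from the separated molecules; unless something else is named they are given in free energy (harmonic, 1 atm), in the gas phase, at B3LYP-D3(BJ)/def2-TZVP//B3LYP-D3(BJ)/def2-SVP. Which frontier orbitals face each other? For the first molecule you have the HOMO of partner A at -6.8 eV at B3LYP-D3(BJ)/def2-SVP and the LUMO of partner A at -2.1 eV at B3LYP-D3(BJ)/def2-SVP. For the second you have the HOMO of partner B at -8.5 eV at B3LYP-D3(BJ)/def2-SVP and the LUMO of partner B at -0.1 eV at B3LYP-D3(BJ)/def2-SVP. The gap from the HOMO of partner B to the LUMO of partner A at B3LYP-D3(BJ)/def2-SVP, 6.3 eV, is smaller than the gap from the HOMO of partner A to the LUMO of partner B at B3LYP-D3(BJ)/def2-SVP, 6.7 eV.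

What does it cost to bend the two molecules into their saddle-point shapes? The electronic distortion energy of partner A at B3LYP-D3(BJ)/def2-SVP in the gas phase, 10.1 kcal/mol, and that of partner B, 10.2 kcal/mol, are about the same. Against that cost stands an electronic interaction energy of -18.5 kcal/mol between the two distorted partners at the transition state at B3LYP-D3(BJ)/def2-SVP in the gas phase.

Where does the step end? The finished ring lies at a reaction energy of -40.0 kcal/mol in free energy (harmonic, 1 atm) between the separate, relaxed molecules of the two sides at B3LYP-D3(BJ)/def2-TZVP//B3LYP-D3(BJ)/def2-SVP in the gas phase.

And the climb itself? The calculation gives a 22.9 kcal/mol barrier in free energy (harmonic, 1 atm) above the separated molecules at B3LYP-D3(BJ)/def2-TZVP//B3LYP-D3(BJ)/def2-SVP in the gas phase. The blind forecast of 26.0 kcal/mol for the barrier in free energy (harmonic, 1 atm) above the separated molecules at B3LYP-D3(BJ)/def2-TZVP//B3LYP-D3(BJ)/def2-SVP in the gas phase lies 3.1 kcal/mol over the calculated value.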